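`Fc1cccc(/[CH:4]=[CH:7]/[CH2:5][O:3][CH:6]=[CH2:2])c1`

I start with the bonds. C2-C4 forms. O3-C5 breaks. Those are the only two atom pairs that change partners, and I commit to that before anything else.

Here is the labelled starting material: `Fc1cccc(/[CH:4]=[CH:7]/[CH2:5][O:3][CH:6]=[CH2:2])c1`. I read the chain. C2 is the terminal methylene of the vinyl group, and it is double-bonded to C6. C6 carries O3. O3 is tied to the methylene C5. C5 sits next to C7, and C7 is double-bonded to C4, the carbon that bears the fluorophenyl ring. Six atoms in a row, with C2 and C4 as the two ends.

Now the remaining four bonds. C6-O3 rises to a double bond, which gives the aldehyde. C5-C7 rises to a double bond, which gives the new vinyl group. C2-C6 drops to a single bond. C7-C4 drops to a single bond. The product is `Fc1cccc([C@H:4]([CH2:2][CH:6]=[O:3])[CH:7]=[CH2:5])c1`, and C4 is now a stereocentre with four different neighbours.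

What does the saddle point look like? The reacting atoms form a ring of six atoms there, in a chair shape. That structure, and the minima on both sides of it, were optimised at B3LYP-D3(BJ)/def2-SVP in the gas phase. Every other level named below is a single point on those structures.

My questions are plain. How high is the barrier at the level of the optimisation? What does each of the other levels make of it? How exactly is each energy counted? On that last point, what follows is electronic energy at B3LYP-D3(BJ)/def2-SVP in the gas phase wherever nothing else is named, with each barrier counted from the reactant at its lowest located minimum.

I take the barrier on the optimised structures, and the calculation finds a barrier of 28.5 kcal/mol in electronic energy above the reactant at its lowest located minimum at B3LYP-D3(BJ)/def2-SVP in the gas phase. Next level: I get a barrier of 30.4 kcal/mol in electronic energy above the reactant at its lowest located minimum at B3LYP/6-31G(d)//B3LYP-D3(BJ)/def2-SVP in the gas phase. With the same basis set and the dispersion term included, the result is a barrier of 26.2 kcal/mol in electronic energy above the reactant at its lowest located minimum at B3LYP-D3(BJ)/6-31G(d)//B3LYP-D3(BJ)/def2-SVP in the gas phase. On to another level, which yields a barrier of 34.0 kcal/mol in electronic energy above the reactant at its lowest located minimum at M06-2X/6-311+G(d,p)//B3LYP-D3(BJ)/def2-SVP in the gas phase. The final level returns a barrier of 34.0 kcal/mol in electronic energy above the reactant at its lowest located minimum at ωB97X-D/def2-TZVP//B3LYP-D3(BJ)/def2-SVP in the gas phase.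

The reaction energy gets its own look. For the optimised minima I have a -12.0 kcal/mol reaction energy in electronic energy between the separate, relaxed molecules of the two sides at B3LYP-D3(BJ)/def2-SVP in the gas phase. The final level in my order has a -14.1 kcal/mol reaction energy in electronic energy between the separate, relaxed molecules of the two sides at ωB97X-D/def2-TZVP//B3LYP-D3(BJ)/def2-SVP in the gas phase.

Now the shifts, in the same order of levels. In electronic energy in the gas phase, the change from B3LYP-D3(BJ)/def2-SVP to B3LYP/6-31G(d)//B3LYP-D3(BJ)/def2-SVP raises the barrier, counted from the reactant at its lowest located minimum, by 1.9 kcal/mol. In electronic energy in the gas phase, the change from B3LYP-D3(BJ)/def2-SVP to B3LYP-D3(BJ)/6-31G(d)//B3LYP-D3(BJ)/def2-SVP lowers the barrier, counted from the reactant at its lowest located minimum, by 2.4 kcal/mol. In electronic energy in the gas phase, the change from B3LYP-D3(BJ)/def2-SVP to M06-2X/6-311+G(d,p)//B3LYP-D3(BJ)/def2-SVP raises the barrier, counted from the reactant at its lowest located minimum, by 5.5 kcal/mol. In electronic energy in the gas phase, the change from B3LYP-D3(BJ)/def2-SVP to ωB97X-D/def2-TZVP//B3LYP-D3(BJ)/def2-SVP raises the barrier, counted from the reactant at its lowest located minimum, by 5.4 kcal/mol.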